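`FC(F)[C:2](=[CH2:4])[N-:8][N+:7]#[C:3]c1ccccc1>>FC(F)[C:2]1=[N:8][N:7]=[C:3](c2ccccc2)[CH2:4]1`

`Brc1ccc([C:2](=[CH2:4])[N-:8][N+:7]#[C:3]c2ccccc2)cc1>>Brc1ccc([C:2]2=[N:8][N:7]=[C:3](c3ccccc3)[CH2:4]2)cc1`

The pair shown is made of two reactions of a single class: from left to right as drawn, a 1,5-electrocyclisation of an N-vinyl nitrile imine each time.

The single change between the two structures is the group on C2: a difluoromethyl group in the difluoromethyl member, a 4-bromophenyl group in the 4-bromophenyl member. The left-hand side of each reaction is one open-chain molecule. Its C2 carries that group, is double-bonded to the methylene carbon C4 and is singly bonded to N8. N8 bears a formal negative charge and is joined to N7, which bears a formal positive charge and is triple-bonded to C3, the carbon that carries a phenyl group.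

The right-hand side of each reaction is one neutral molecule built on a five-membered ring. The atoms of that ring are C2, N8, N7, C3 and C4. The bond changes are the same in both members. C3-C4 forms, and this new bond closes the ring. N8-C2 rises to a double bond, C3-N7 drops to a double bond, and C2-C4 drops to a single bond. No bond of the left-hand side is lost, and the formal charges on N8 and N7 are gone on the right-hand side.

On both sides the changed group is attached directly to C2, an atom whose bonds change, and C2 is bonded to N8 and C4. In the difluoromethyl member, the two fluorine atoms are on the group carbon attached to C2. In the 4-bromophenyl member, the bromine atom is further off, on the para carbon of the benzene ring attached to C2.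

Lower means more negative or less positive, and a lower member is named only where the two differ by more than 1.0 kcal/mol; right-hand side less left-hand side, taken between the reactant and the product, each at its lowest located minimum: that is either member's reaction energy; neither the kind of energy nor the level changes: each number is an electronic reaction energy at B3LYP-D3(BJ)/def2-SVP; the same structures, those optimised in the gas phase, are used in both media.

In the gas phase the reaction energy of the difluoromethyl member is -38.7 kcal/mol and that of the 4-bromophenyl member -42.1 kcal/mol; the two differ by 3.4 kcal/mol, with the 4-bromophenyl member the lower.

Taken in a conductor-like polarizable continuum model of acetonitrile, the reaction energy is -41.7 kcal/mol in the difluoromethyl member's case and -45.5 kcal/mol in the 4-bromophenyl member's; the 4-bromophenyl member's reaction energy is the lower of the two, by 3.8 kcal/mol.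

Run the 4-bromophenyl member's reaction forwards and the difluoromethyl member's backwards, on paper: the energy of that exchange is the 4-bromophenyl member's reaction energy less the difluoromethyl member's.

On going from the gas phase to the conductor-like model of acetonitrile the reaction energy of the difluoromethyl member shifts by -3.0 kcal/mol, the one of the 4-bromophenyl member by -3.4 kcal/mol; that takes the difference from -3.4 kcal/mol to -3.8 kcal/mol: a change of 0.4 kcal/mol.

In this class, where 86 pairs of 59 reactions are counted, a reaction energy shifts by 3.5 kcal/mol in the median, a difference by 0.5 kcal/mol (sizes only); eight in ten differences change by 1.0 kcal/mol at most; for the 54 pairs that can be ranked in the gas phase, the ranking in the conductor-like model of acetonitrile is the same in 44, reversed in none and too close to call in 10; that count includes this pair.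

In the case of one more pair from this class, take the difference as it stands in the gas phase and use that value in the conductor-like model of acetonitrile: eight pairs out of ten stay within 1.0 kcal/mol; the ranking is kept in 44 of 54 ranked pairs; single reaction energies are shifted at least twice as much, 3.5 kcal/mol against 0.5 kcal/mol in the median; whether the continuum model is right in itself, these counts do not say.

In this pair the difference changes by 0.4 kcal/mol, within the rule's 1.0 kcal/mol; the 4-bromophenyl member stays the lower member, in the gas phase and in the conductor-like model of acetonitrile.

How often such an estimate holds was counted on some computed cases of the class; for further cases it may hold less often.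

B3LYP-D3(BJ)/def2-SVP puts the gas-phase reaction energies too high: on the same geometries ωB97M-V/def2-TZVP gives -50.5 kcal/mol for the difluoromethyl member and -52.3 kcal/mol for the 4-bromophenyl member.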